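What could the forecaster see? It saw the drawn structures, the bonds that change, the level and the medium. It saw no number of the calculation. I start where it started, with the drawing: `c1cncc([C:6]([CH:1]=[CH2:2])=[N+:9]=[N-:4])c1>>c1cncc([C:6]2=[CH:1][CH2:2][N:4]=[N:9]2)c1`. I read the left side. C6 carries three things: the pyridine ring, the vinyl group of C1 and C2, and the diazo group of N9 and N4. I follow the chain from C2 through C1, C6 and N9 to N4. That makes five atoms. On the right side C2 and N4 are joined, so a five-membered ring closes. C2-N4 is the new bond. C1-C6 rises to a double bond, and C2-C1 and C6-N9 drop to single bonds. The step drawn here, read from left to right, is a 1,5-electrocyclisation of a vinyldiazo compound to a 3H-pyrazole.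

I turn to the reasoning. The forecaster reasoned that the reactant must pay two costs. The linear diazo group would have to bend for N4 to reach C2. The vinyl-diazo chain would have to rotate as well. The forecaster thought the pyridyl group on C6 would stabilise the reactant. That stabilisation should be partly lost at the transition state. The barrier should go up a little for it. The forecaster guessed a barrier from those costs. It expected the new bond to be still long at the transition state, beyond its final single-bond length. It reasoned that the geometry would lie between reactant and product with no strong bias. It concluded that the transition state would be central.

Now I go to the calculation, and I fix the energy scale. What follows is electronic energy at ωB97M-V/def2-TZVP on geometries from B3LYP-D3(BJ)/def2-SVP in the gas phase wherever nothing else is named, with each barrier counted from the reactant at its lowest located minimum. How many stages does the path have? The path runs in one stage. How high is the climb? The calculation gives a barrier of 24.7 kcal/mol in electronic energy above the reactant at its lowest located minimum at ωB97M-V/def2-TZVP//B3LYP-D3(BJ)/def2-SVP in the gas phase. The blind forecast of 23.0 kcal/mol for the barrier in electronic energy above the reactant at its lowest located minimum at ωB97M-V/def2-TZVP//B3LYP-D3(BJ)/def2-SVP in the gas phase came out 1.7 kcal/mol too low, which counts as a hit. I note the whole step as well: it carries a -15.9 kcal/mol reaction energy in electronic energy between the separate, relaxed molecules of the two sides at ωB97M-V/def2-TZVP//B3LYP-D3(BJ)/def2-SVP in the gas phase.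

Next I take the new bond. The optimised saddle point has C2-N4 measuring 2.19 Å at the transition state. The forecast of 2.05 Å for C2-N4 came out 0.14 Å too short, which counts as a hit. The closed ring has C2-N4 measuring 1.47 Å at the product end of the path.

I want the electronic picture next. Bond orders are Wiberg bond orders in the IAO basis and charges are IAO charges, at B3LYP-D3(BJ)/def2-SVP. I begin with the two ends of the new bond. The reactant has C2 with a charge of -0.32 e at the reactant end of the path and N4 with a charge of -0.09 e. The saddle point has C2 with a charge of -0.33 e at the transition state and N4 with a charge of -0.08 e. I stay at that point for four bonds of the closing ring. I find C2-N4 with a bond order of 0.44 and C1-C6 with a bond order of 1.39. Beside them stand C2-C1 with a bond order of 1.46 and N9-N4 with a bond order of 2.13. How far has the closure come? C2-N4 stands at 39% of its change in bond order. The blind forecast that the transition state would be central does not hold: the transition state is early.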